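`N#CC[N:7]=[N+:3]=[N-:2].C=CC[CH:9]=[CH2:4]`

Student: When a paper quotes a barrier for this azide cycloaddition, how far does that number depend on the level at which it was evaluated?

Tutor: Start with the bonds. Two bonds form: N7-C4 forms and N2-C9 forms. Nothing is broken outright. The azide is `N#CC[N:7]=[N+:3]=[N-:2]`, a chain of three nitrogen atoms in which N7 carries the cyanomethyl group, N3 is the middle atom with the formal positive charge, and N2 is the terminal atom with the formal negative charge. The alkene partner is `C=CC[CH:9]=[CH2:4]`, and only one of its two double bonds takes part: the one between C9 and the terminal methylene carbon C4. In the drawn structures C4-C9 drops to a single bond, and N7-N3 drops to a single bond as well. The outcome is `C=CC[C@@H:9]1[N:2]=[N:3][N:7](CC#N)[CH2:4]1`, with the allyl group left untouched on C9 and the cyanomethyl group still on N7.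

Now look at the saddle point. The reacting atoms N7, N3, N2, C9 and C4 form a ring of five atoms there. That structure, and the minima on both sides of it, were optimised at B3LYP-D3(BJ)/def2-SVP in the gas phase. Every other level I mention is a single point on those same structures.

So the questions are these. How high is the climb at the level that produced the structures? What do the other levels give for the same saddle point, and which way does each shift go?

A convention before any energy: unless something else is named, an energy here is an electronic energy at B3LYP-D3(BJ)/def2-SVP in the gas phase, and a barrier is counted from the separated molecules. For the geometry's own level the calculation finds a barrier of 11.6 kcal/mol in electronic energy above the separated molecules at B3LYP-D3(BJ)/def2-SVP in the gas phase. The step ends with a -32.4 kcal/mol reaction energy in electronic energy between the separate, relaxed molecules of the two sides at B3LYP-D3(BJ)/def2-SVP in the gas phase.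

Now take the other levels one after another, beginning with those that share the triple-zeta basis set. The next result is a barrier of 14.6 kcal/mol in electronic energy above the separated molecules at PBE0-D3(BJ)/def2-TZVP//B3LYP-D3(BJ)/def2-SVP in the gas phase. As for the shift, going from B3LYP-D3(BJ)/def2-SVP to PBE0-D3(BJ)/def2-TZVP//B3LYP-D3(BJ)/def2-SVP, in electronic energy in the gas phase, raises the barrier, counted from the separated molecules, by 3.0 kcal/mol. The reaction energy here comes out as a -35.4 kcal/mol reaction energy in electronic energy between the separate, relaxed molecules of the two sides at PBE0-D3(BJ)/def2-TZVP//B3LYP-D3(BJ)/def2-SVP in the gas phase.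

Then comes a barrier of 19.9 kcal/mol in electronic energy above the separated molecules at M06-2X/def2-TZVP//B3LYP-D3(BJ)/def2-SVP in the gas phase. Against the starting level, going from B3LYP-D3(BJ)/def2-SVP to M06-2X/def2-TZVP//B3LYP-D3(BJ)/def2-SVP, in electronic energy in the gas phase, raises the barrier, counted from the separated molecules, by 8.3 kcal/mol. Beside it stands a -32.3 kcal/mol reaction energy in electronic energy between the separate, relaxed molecules of the two sides at M06-2X/def2-TZVP//B3LYP-D3(BJ)/def2-SVP in the gas phase.

Third in this group, the same saddle point has a barrier of 17.7 kcal/mol in electronic energy above the separated molecules at ωB97M-V/def2-TZVP//B3LYP-D3(BJ)/def2-SVP in the gas phase. For this one, going from B3LYP-D3(BJ)/def2-SVP to ωB97M-V/def2-TZVP//B3LYP-D3(BJ)/def2-SVP, in electronic energy in the gas phase, raises the barrier, counted from the separated molecules, by 6.1 kcal/mol. Its companion is a -35.1 kcal/mol reaction energy in electronic energy between the separate, relaxed molecules of the two sides at ωB97M-V/def2-TZVP//B3LYP-D3(BJ)/def2-SVP in the gas phase.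

One level remains, with a basis set of its own, and it yields a barrier of 16.8 kcal/mol in electronic energy above the separated molecules at ωB97X-D/6-311+G(d,p)//B3LYP-D3(BJ)/def2-SVP in the gas phase. Here, going from B3LYP-D3(BJ)/def2-SVP to ωB97X-D/6-311+G(d,p)//B3LYP-D3(BJ)/def2-SVP, in electronic energy in the gas phase, raises the barrier, counted from the separated molecules, by 5.2 kcal/mol. For the whole step this last evaluation has a -36.1 kcal/mol reaction energy in electronic energy between the separate, relaxed molecules of the two sides at ωB97X-D/6-311+G(d,p)//B3LYP-D3(BJ)/def2-SVP in the gas phase.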